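`C[S@@:1]([CH2:6][C:2](C1CC1)=[CH2:8])=[O:5]`

S1 carries a methyl group and the oxygen O5, and its third bond runs to the methylene carbon C6. C6 is joined to C2, which bears a cyclopropyl group and a double bond to the methylene end C8. The step as drawn is `C[S@@:1]([CH2:6][C:2](C1CC1)=[CH2:8])=[O:5]>>C[S:1][O:5][CH2:8][C:2](C1CC1)=[CH2:6]`.

The step drawn here, read from left to right, is a [2,3]-sigmatropic rearrangement of an allylic sulfoxide or selenoxide (the Mislow-Evans type).

Which bonds change? The bond C8-O5 forms and C6-S1 breaks. C2-C6 rises to a double bond, while C8-C2 and S1-O5 each drop to a single bond. At the transition state the reacting atoms form a ring of five atoms.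

What should this cost? The forecaster reasoned that the old and the new double bond would carry the same substitution pattern on C2. It expected the cyclopropyl and methyl groups to make no selective difference. The forecaster judged that the reaction energy would come down to a strong polar sulfur-oxygen bond being traded for a weaker single one plus a carbon-oxygen bond in place of a carbon-sulfur one. That trade was expected to leave the product above the reactant. The forecaster thought the barrier would depend mainly on the geometric cost of bringing O5 over to C8 as C6-S1 breaks and on some lost sulfur-oxygen double-bond character.

How high is the barrier, then? To fix the terms, here the level is ωB97M-V/def2-TZVP//B3LYP-D3(BJ)/def2-SVP in the gas phase, energies are told in electronic energy and a barrier is measured from the reactant at its lowest located minimum, save where something else is named. The calculation finds a 28.8 kcal/mol barrier at ωB97M-V/def2-TZVP//B3LYP-D3(BJ)/def2-SVP in the gas phase, in electronic energy, above the reactant at its lowest located minimum. The blind forecast of 22.0 kcal/mol for the barrier in electronic energy above the reactant at its lowest located minimum at ωB97M-V/def2-TZVP//B3LYP-D3(BJ)/def2-SVP in the gas phase turned out 6.8 kcal/mol too low.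

What do the other kinds of energy make of it? Zero-point energy is the vibrational energy that a molecule retains even in its lowest vibrational state. Next comes a 27.9 kcal/mol barrier at ωB97M-V/def2-TZVP//B3LYP-D3(BJ)/def2-SVP in the gas phase, in electronic energy with zero-point energy, above the reactant at its lowest located minimum. Enthalpy brings a 27.6 kcal/mol barrier at ωB97M-V/def2-TZVP//B3LYP-D3(BJ)/def2-SVP in the gas phase, in enthalpy, above the reactant at its lowest located minimum. The harmonic treatment then brings a 28.6 kcal/mol barrier at ωB97M-V/def2-TZVP//B3LYP-D3(BJ)/def2-SVP in the gas phase, in free energy (harmonic, 1 atm), above the reactant at its lowest located minimum. Treating the low modes after Grimme yields a 28.2 kcal/mol barrier at ωB97M-V/def2-TZVP//B3LYP-D3(BJ)/def2-SVP in the gas phase, in free energy (low modes after Grimme, 1 atm), above the reactant at its lowest located minimum. The other standard state brings a 28.2 kcal/mol barrier at ωB97M-V/def2-TZVP//B3LYP-D3(BJ)/def2-SVP in the gas phase, in free energy (low modes after Grimme, 1 M), above the reactant at its lowest located minimum.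

From where is the count taken? The minimum at the reactant end of the path is a starting point of its own, and from it the saddle point stands at a 27.9 kcal/mol barrier at ωB97M-V/def2-TZVP//B3LYP-D3(BJ)/def2-SVP in the gas phase, in electronic energy, above the minimum at the reactant end of the path.

Where does the step lead? The step has a reaction energy of 2.0 kcal/mol at ωB97M-V/def2-TZVP//B3LYP-D3(BJ)/def2-SVP in the gas phase, in electronic energy, between the minima at the two ends of the path. The path also has a reaction energy of -9.4 kcal/mol at B3LYP-D3(BJ)/def2-SVP in the gas phase, in electronic energy, between the minima at the two ends of the path. The step shows a reaction energy of 2.8 kcal/mol at ωB97M-V/def2-TZVP//B3LYP-D3(BJ)/def2-SVP in the gas phase, in electronic energy, between the reactant and the product, each at its lowest located minimum. The blind forecast of 7.0 kcal/mol for the reaction energy in electronic energy between the reactant and the product, each at its lowest located minimum at ωB97M-V/def2-TZVP//B3LYP-D3(BJ)/def2-SVP in the gas phase turned out 4.2 kcal/mol too high.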